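`CC(=O)[C:7]#[N+:8][S-:6].CC[C:4](C1CC1)=[O:3]`

An acetyl group sits on C7, and an ethyl group and a cyclopropyl ring sit on C4, in the step drawn as `CC(=O)[C:7]#[N+:8][S-:6].CC[C:4](C1CC1)=[O:3]>>CC[C@@:4]1(C2CC2)[S:6][N:8]=[C:7](C(C)=O)[O:3]1`. As drawn, from left to right, this step is a 1,3-dipolar cycloaddition of a nitrile sulfide to a carbonyl group. One reactant is the nitrile sulfide, in which C7 is triply bonded to N8, N8 carries a formal positive charge, and S6, bonded to N8, carries a formal negative charge. The other reactant is cyclopropyl ethyl ketone, whose carbonyl group is the double bond between C4 and O3. The product is a single neutral molecule with a five-membered ring made of two carbons, one oxygen, one sulfur and one nitrogen. In that ring, O3 links C4 to C7, and S6 links C4 to N8. C7-O3 and S6-C4 are the new bonds on the product side. O3-C4 drops to a single bond. C7-N8, a triple bond in the reactant, is a double bond in the product. No atom leaves, and no pair of bonded atoms comes apart. The formal charges on N8 and S6 are gone from the product. C4 carries four different groups on the product side, and the product is drawn with a defined configuration there, whereas both reactants are drawn with no stereocentre.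

By reaction energy is meant the difference between the separate, relaxed molecules of the two sides; all energies are electronic energies in the gas phase; the geometries come from B3LYP-D3(BJ)/def2-SVP and stay the same at both levels. For this step the calculation gives a reaction energy of -29.9 kcal/mol at B3LYP-D3(BJ)/def2-SVP and of -26.5 kcal/mol at B3LYP-D3(BJ)/def2-TZVP: a shift of +3.4 kcal/mol. For this class (63 counted steps), the median shift is +2.9 kcal/mol, with eight of ten between +2.2 kcal/mol and +3.5 kcal/mol; among those counted, this step lies inside that span. As to a further step of the class, the class's rule gives that step's reaction energy at B3LYP-D3(BJ)/def2-TZVP as the one at B3LYP-D3(BJ)/def2-SVP plus 2.9 kcal/mol, usually to within 0.7 kcal/mol, that span's farthest reach from its median; what the margin covers is the shift's spread among the counted steps, not the error of either level. Worked on this step, -29.9 kcal/mol plus 2.9 kcal/mol makes -27.0 kcal/mol; at B3LYP-D3(BJ)/def2-TZVP the calculation gives -26.5 kcal/mol, 0.5 kcal/mol away, inside the margin.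

How often such an estimate holds was counted on some computed cases of the class; for further cases it may hold less often.

For steps of this kind the more reliable ωB97M-V/def2-TZVP puts the reaction energy about 11 kcal/mol lower than B3LYP-D3(BJ)/def2-TZVP does, which would make it about -38 kcal/mol for this step.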